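What the forecaster could see: the drawn structures, the bonds that change, the level and the medium. What it could not see: any number from the calculation. The step on the page is `F[C:1]F.FC(F)(F)[C:8]#[C:2]c1ccc(Br)cc1>>FC(F)(F)[C:8]1=[C:2](c2ccc(Br)cc2)[C:1]1(F)F`. As drawn, from left to right, this step is an addition of a singlet carbene to an alkyne (a cyclopropene forms). Partner A is `F[C:1]F`, which bears C1, and partner B is `FC(F)(F)[C:8]#[C:2]c1ccc(Br)cc1`, which bears C2 and C8.

Reading the drawing: C1 bears two fluorines, C2 bears the bromophenyl ring and C8 bears the trifluoromethyl group. Two bonds form, C1-C8 and C1-C2. The product holds a three-membered ring.

The forecaster reasoned that the two fluorines would feed electron density into the empty orbital of partner A and tame its electrophilicity, so the addition should meet a barrier. The forecaster thought the trifluoromethyl group would drain electron density from the triple bond and make partner B a poorer nucleophile. That should push the barrier up, and the aryl ring should offset part of the push by holding positive charge. The forecaster pictured the empty orbital of the carbene engaging the pi system from the side. The forecaster reasoned that the shorter forming bond should go to the carbon whose neighbouring carbon could best hold positive character. It expected C1-C8 to be the shorter of the two and C1-C2 the longer, with the aryl ring spreading a partial positive charge from C2. The forecaster pictured both forming distances still long next to the product ring bonds and the triple bond little disturbed; it concluded that the transition state would be early.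

Now the calculation. For the energies, unless something else is named, an energy here is an electronic energy at B3LYP-D3(BJ)/def2-TZVP on geometries from B3LYP-D3(BJ)/def2-SVP in the gas phase, and a barrier is counted from the separated molecules. On the route itself, the path runs in two stages through a single transition state, with no minimum between them. Overall the step comes out with a reaction energy of -50.8 kcal/mol in electronic energy between the separate, relaxed molecules of the two sides at B3LYP-D3(BJ)/def2-TZVP//B3LYP-D3(BJ)/def2-SVP in the gas phase. For the climb the calculation gives a barrier of 2.3 kcal/mol in electronic energy above the separated molecules at B3LYP-D3(BJ)/def2-TZVP//B3LYP-D3(BJ)/def2-SVP in the gas phase. The blind forecast of 14.0 kcal/mol for the barrier in electronic energy above the separated molecules at B3LYP-D3(BJ)/def2-TZVP//B3LYP-D3(BJ)/def2-SVP in the gas phase came out 11.7 kcal/mol too high.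

What does each partner pay to reach its geometry at the saddle point? The electronic distortion energy of partner B at B3LYP-D3(BJ)/def2-SVP in the gas phase, 4.1 kcal/mol, is larger than that of partner A, 0.3 kcal/mol. Next comes an electronic interaction energy of -4.7 kcal/mol between the two distorted partners at the transition state at B3LYP-D3(BJ)/def2-SVP in the gas phase.

Then the frontier orbitals. Partner A has the HOMO of partner A at -8.2 eV at B3LYP-D3(BJ)/def2-SVP and the LUMO of partner A at -2.4 eV at B3LYP-D3(BJ)/def2-SVP. Partner B has the HOMO of partner B at -7.0 eV at B3LYP-D3(BJ)/def2-SVP and the LUMO of partner B at -1.9 eV at B3LYP-D3(BJ)/def2-SVP. The gap from the HOMO of partner A to the LUMO of partner B at B3LYP-D3(BJ)/def2-SVP, 6.3 eV, is larger than the gap from the HOMO of partner B to the LUMO of partner A at B3LYP-D3(BJ)/def2-SVP, 4.6 eV.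

Now the geometry of the saddle point, one forming bond at a time. The optimised structure has C1-C8 at 2.15 Å at the transition state. The forecast of 2.22 Å for C1-C8 came out 0.07 Å too long, which counts as a hit. For the bond to the aryl-bearing carbon, the computed geometry has C1-C2 at 2.69 Å. The forecast of 2.60 Å for C1-C2 came out 0.09 Å too short, which counts as a hit. For scale, the finished ring has C1-C8 at 1.45 Å at the product end of the path and C1-C2 at 1.46 Å.

Last comes the electron bookkeeping. The charges are IAO charges and the bond orders are of Wiberg's kind, in the IAO basis, at B3LYP-D3(BJ)/def2-SVP. The saddle-point structure carries a C1-C8 bond order of 0.27 at the transition state and a C1-C2 bond order of 0.18, along with a C8-C2 bond order of 2.47. C1-C8 has covered 26% of the way to its product bond order, and C1-C2 has covered 18% of the way to its product bond order. The two forming bonds have made 22% of their change in bond order on average, and the calculation reports a synchronicity of 0.80 at the transition state. As to the look of the transition state, the blind forecast that the transition state would be early holds: this is an early transition state.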